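In `[CH:7]#[N+:1][CH2-:4].C/[CH:6]=[CH:8]/C(F)(F)F>>C[C@H:6]1[CH2:4][N:1]=[CH:7][C@@H:8]1C(F)(F)F` the bonds to make are C7-C8 and C4-C6. The bond to give up is the second bond of C8-C6, which drops to a single bond. As drawn, from left to right, this step is a 1,3-dipolar cycloaddition of a nitrile ylide to an alkene. The ylide is a chain of three heavy atoms, and every substituent on that chain is a hydrogen. C7 bears one hydrogen and is triply bonded to N1, which carries the formal positive charge. N1 is singly bonded to C4, a methylene end with the formal negative charge. N1-C4 is drawn single on both sides of the arrow. The two outer atoms of the chain, C7 and C4, are the ones that take up new partners, and N1 stays in the middle with no new bond of its own. The alkene is a chain of four carbons with its double bond in the middle, drawn trans. C6 bears a methyl group and one hydrogen; C8 bears a trifluoromethyl group and one hydrogen. The pairing as drawn puts the methylene end C4 onto the methyl-bearing carbon C6, and C7 onto C8, the carbon with the trifluoromethyl group. The product is a neutral five-membered ring of C4, N1, C7, C8 and C6, with one carbon-nitrogen double bond in place of the triple bond of the ylide. C6 and C8 are now stereocentres, each still with its hydrogen and its group. Electronic energies in the gas phase, barriers from the separated molecules; both levels on geometries from B3LYP-D3(BJ)/def2-SVP. This step's barrier reads 2.9 kcal/mol at B3LYP-D3(BJ)/def2-SVP and 5.2 kcal/mol at B3LYP-D3(BJ)/def2-TZVP, a move by +2.3 kcal/mol. Its class, 102 steps computed alike, has a median of +1.8 kcal/mol for that change, with eight of ten from +1.4 kcal/mol to +2.2 kcal/mol: this step lies over the upper end of that span. Add the class's median to a barrier at B3LYP-D3(BJ)/def2-SVP: in eight of ten or more of these steps the sum lay within 0.4 kcal/mol of the barrier at B3LYP-D3(BJ)/def2-TZVP; on a next step of the class allow for as much. On this step itself 2.9 kcal/mol with the median added gives 4.7 kcal/mol, 0.5 kcal/mol from the 5.2 kcal/mol at B3LYP-D3(BJ)/def2-TZVP: outside that allowance.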